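What barrier does the step `CO[C:3]([CH:1]=[CH2:5])=[CH2:4].C[N:8]=[O:7]>>CO[C:3]1=[CH:1][CH2:5][N:8](C)[O:7][CH2:4]1` have, and what does it say for a next step of its class? In the diene `[CH2:5]=[CH:1][C:3](=[CH2:4])OC`, the methoxy group sits on the inner carbon C3, next to the terminal methylene C4; the other inner carbon, C1, bears one hydrogen and is joined to the terminal methylene C5. In the heterodienophile `C[N:8]=[O:7]`, a methyl group sits on N8, which is double-bonded to O7. The step drawn here, read from left to right, is a hetero-Diels-Alder reaction of a diene with a heterodienophile. Two bonds form: C5-N8 joins one diene end to nitrogen, and C4-O7 joins the other to oxygen. C5-C1, C3-C4 and N8-O7 each drop to a single bond, and C1-C3 rises to a double bond. The product `CO[C:3]1=[CH:1][CH2:5][N:8](C)[O:7][CH2:4]1` has a new six-membered ring, with the methoxy group on its double bond at C3 and the methyl group on N8. Gas phase, electronic energies, barriers from the separated molecules; the geometries come from B3LYP-D3(BJ)/def2-SVP. This step's barrier is 5.7 kcal/mol at B3LYP-D3(BJ)/def2-SVP and 15.1 kcal/mol at ωB97M-V/def2-TZVP: it moves by +9.4 kcal/mol. The 630 steps of its class computed alike show +5.2 kcal/mol in the median for that change, eight of ten between +1.3 kcal/mol and +9.4 kcal/mol: this step lies at the upper edge of that span. Take the barrier at B3LYP-D3(BJ)/def2-SVP of a next step computed alike and add the median of its class; the barrier at ωB97M-V/def2-TZVP should lie within 4.2 kcal/mol of that: the sum lay that near in eight of ten or more of the steps counted. Left as it stands, this step's 5.7 kcal/mol at B3LYP-D3(BJ)/def2-SVP lies 9.4 kcal/mol from its barrier at ωB97M-V/def2-TZVP; the class's median added gives a sum of 10.9 kcal/mol, 4.2 kcal/mol away: within the allowance. This step is itself among the 630 steps counted.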